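In `N[C:4](O)=[O:9].C[NH:7][CH:8](C)C>>C[NH:7][C@:4](N)(O)[O:9][CH:8](C)C`, the bonds that have to be made are N7-C4 and C8-O9, and the bond that has to be broken is C8-N7. In this step a carbon-nitrogen bond forms, a carbon-oxygen bond forms, a carbon-nitrogen bond breaks and a carbon-oxygen double bond becomes a single bond; the steps of its class, steps that start from two molecules, taken from a public data set and computed anew, all share this pattern of bonds between the same elements. Membership goes by the changing bonds and by which of them share an atom, not by what else the molecules bear; the largest member has 10 non-hydrogen atoms. One reactant, `N[C:4](=[O:9])O`, is carbamic acid: C4 is a carbonyl carbon bearing an amino group and a hydroxyl group, and O9 is its carbonyl oxygen, bonded to no other atom. The other reactant, `C[NH:7][CH:8](C)C`, is a secondary amine. Its nitrogen N7 bears a methyl group, one hydrogen and C8; C8 is the central carbon of an isopropyl group, with two methyl groups and one hydrogen of its own. Every reacting atom is uncharged as drawn, and the two reactants become a single molecule with no fragment split off. The C4-O9 double bond drops to a single bond in the same step. At the saddle point, N7, C4, O9 and C8 form a ring of four atoms. The product, `C[NH:7][C@:4](N)(O)[O:9][CH:8](C)C`, is told by its new links: C4 now bears four single bonds, to N7, O9, the amino group and the hydroxyl group, and is drawn as a stereocentre; O9 bears C4 and the isopropyl carbon C8; N7 bears C4, the methyl group and one hydrogen. In this class two molecules meet at the saddle point; its barriers here are measured from the separated molecules, at B3LYP-D3(BJ)/def2-SVP, on that level's own geometries and harmonic frequencies, each gas ideal at 1 atm, 298.15 K. The Gibbs free energy of activation is the electronic barrier plus the changes in zero-point energy and thermal enthalpy, plus the entropy term, which is minus the temperature times the change in entropy. This step's barrier goes from 72.1 kcal/mol in electronic energy to 85.0 kcal/mol in free energy: by +12.9 kcal/mol. +13.4 kcal/mol is the entropy term by itself: where two molecules moved and turned freely, one unit does so at the saddle point, and the rest has become vibration. Among 120 steps of this class the correction runs from +11.8 kcal/mol to +15.4 kcal/mol in four cases of five, with +14.0 kcal/mol as its median; the step told here lies inside that range. To estimate a further step of this class, add 14.0 kcal/mol to its electronic barrier and expect to be within 2.2 kcal/mol, as for at least four in five counted steps. On this step the rule predicts 86.1 kcal/mol, the calculation finds 85.0 kcal/mol, 1.1 kcal/mol away, inside the margin.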